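Given `C[O:9][C:5](C)(C)[C:7]#[CH:1]>>C[O:9][CH:1]=[C:7]=[C:5](C)C`, with O9-C1 to be made and O9-C5 to be broken, how far apart do this step's barriers lie at two levels of calculation, and what is to be allowed for on a next step of its class? The class of this step gathers steps that start from one molecule, drawn from two public data sets and recomputed alike, in each of which, as here, a carbon-oxygen bond forms, a carbon-oxygen bond breaks, a carbon-carbon single bond becomes a double bond and a carbon-carbon triple bond becomes a double bond. In the steps of one class the same bonds change and the same ones share an atom; the members have at most 8 non-hydrogen atoms. The reactant is a terminal alkyne that is also a methyl ether. C1 is the alkyne end and bears one hydrogen; it is triply bonded to C7, and C7 is singly bonded to C5. C5 carries no hydrogen: it bears two methyl groups, O9 and C7. O9 joins C5 to a methyl group. In the step, O9-C5 breaks and O9-C1 forms. In the same step, C7-C1 drops to a double bond and C5-C7 rises to a double bond. At the saddle point, O9, C5, C7 and C1 form a ring of four atoms. The product is an allene: C7 now stands between two double bonds, C1 bears the methoxy group and its hydrogen, and C5 bears two methyl groups and nothing else. Gas phase, electronic energies, barriers from the minimum at the reactant end of the path; the geometries come from B3LYP-D3(BJ)/def2-SVP. At B3LYP/def2-SVP this step's barrier is 61.8 kcal/mol, at B3LYP-D3(BJ)/def2-SVP 61.2 kcal/mol: a move by -0.6 kcal/mol. That move has a median of -0.8 kcal/mol in its class (34 steps computed alike) and runs from -1.4 kcal/mol to -0.5 kcal/mol in eight of ten: this step lies inside that span. For a next step of this class computed alike, add the class's median to its barrier at B3LYP/def2-SVP and allow 0.6 kcal/mol either way for the barrier at B3LYP-D3(BJ)/def2-SVP: the sum lay that near in eight of ten or more of the steps counted. With nothing added this step's barriers at B3LYP/def2-SVP and at B3LYP-D3(BJ)/def2-SVP lie 0.6 kcal/mol apart; once the median is added the distance is 0.2 kcal/mol (the sum: 61.0 kcal/mol): within the allowance. This step is itself among the 34 steps counted.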